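Question: for the addition of `C#[N+][NH-]` to `C=C(C)C(C)C`, how does the computed barrier differ among the levels of theory applied to one set of optimised structures?

Answer. Begin with the drawn structures, `[CH:3]#[N+:2][NH-:7].CC(C)[C:8](C)=[CH2:6]>>CC(C)[C@:8]1(C)[CH:3]=[N:2][NH:7][CH2:6]1`. In `[CH:3]#[N+:2][NH-:7]` three heavy atoms stand in a row. C3 is a terminal carbon carrying one hydrogen, and it is drawn with a triple bond to N2. N2 bears the formal positive charge. N7, at the other end, carries one hydrogen and the formal negative charge. In `CC(C)[C:8](C)=[CH2:6]` the double bond joins C8 and C6. C8 holds a methyl group and an isopropyl group and has no hydrogen of its own, while C6 is a plain methylene end.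

The product `CC(C)[C@:8]1(C)[CH:3]=[N:2][NH:7][CH2:6]1` is a five-membered ring. Two bonds form: C3-C8 is a new bond and N7-C6 is a new bond. C8-C6 drops to a single bond, and the triple bond of C3 and N2 is drawn as a double bond in the product. C8 ends up with four different carbon neighbours, namely the methyl group, the isopropyl group, C3 and C6. At the saddle point the reacting atoms form a ring of five atoms.

The saddle point and the minima on both sides were optimised at B3LYP-D3(BJ)/def2-SVP in the gas phase, and every other level is a single point on those structures. What is open is this. How high is the barrier at the level of the geometries? What does each of the other levels give for it? Which way, and by how much, does each one differ from the level of the geometries?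

A convention comes ahead of the energies: unless something else is named, an energy here is an electronic energy at B3LYP-D3(BJ)/def2-SVP in the gas phase, and a barrier is counted from the separated molecules.

Now the barriers, with the three basis sets of one functional followed by the other functional: with the saddle point and the minima on both sides kept as optimised at B3LYP-D3(BJ)/def2-SVP, the barrier in electronic energy above the separated molecules in the gas phase comes to 7.4 kcal/mol at B3LYP-D3(BJ)/def2-SVP, 6.3 kcal/mol at B3LYP-D3(BJ)/6-31G(d), 9.9 kcal/mol at B3LYP-D3(BJ)/def2-TZVP and 10.2 kcal/mol at ωB97X-D/def2-SVP.

The reaction energies are taken in the same order. The geometries' own level yields a -60.1 kcal/mol reaction energy in electronic energy between the separate, relaxed molecules of the two sides at B3LYP-D3(BJ)/def2-SVP in the gas phase. Next stands a -61.7 kcal/mol reaction energy in electronic energy between the separate, relaxed molecules of the two sides at B3LYP-D3(BJ)/6-31G(d)//B3LYP-D3(BJ)/def2-SVP in the gas phase. Then the calculation finds a -53.7 kcal/mol reaction energy in electronic energy between the separate, relaxed molecules of the two sides at B3LYP-D3(BJ)/def2-TZVP//B3LYP-D3(BJ)/def2-SVP in the gas phase. The remaining level has a -69.2 kcal/mol reaction energy in electronic energy between the separate, relaxed molecules of the two sides at ωB97X-D/def2-SVP//B3LYP-D3(BJ)/def2-SVP in the gas phase.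

There remain the shifts of the barrier, again in that order. Set against B3LYP-D3(BJ)/def2-SVP, B3LYP-D3(BJ)/6-31G(d)//B3LYP-D3(BJ)/def2-SVP lowers the barrier, counted from the separated molecules, by 1.1 kcal/mol, both in electronic energy in the gas phase. Set against B3LYP-D3(BJ)/def2-SVP, B3LYP-D3(BJ)/def2-TZVP//B3LYP-D3(BJ)/def2-SVP raises the barrier, counted from the separated molecules, by 2.4 kcal/mol, both in electronic energy in the gas phase. Set against B3LYP-D3(BJ)/def2-SVP, ωB97X-D/def2-SVP//B3LYP-D3(BJ)/def2-SVP raises the barrier, counted from the separated molecules, by 2.8 kcal/mol, both in electronic energy in the gas phase. Outside that comparison, ωB97M-V/def2-TZVP, which benchmarks usually find more accurate, gives this step a reaction energy of -65.5 kcal/mol on the same geometries. ωB97M-V/def2-TZVP also gives this step a barrier of 10.7 kcal/mol, though there it is not clearly the better level.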